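`C[C@H:5]1[S:9][CH:8]=[C:1]1OC(F)(F)F>>C/[CH:5]=[C:1](\OC(F)(F)F)[CH:8]=[S:9]`

`COc1ccc([C:1]2=[CH:8][S:9][C@@H:5]2C)cc1>>COc1ccc(/[C:1]([CH:8]=[S:9])=[CH:5]\C)cc1`

The two reactions shown share their class: either one, taken from left to right as drawn, is a four-electron ring opening of a 2H-thiete.

Same in both, the trifluoromethoxy member and the 4-methoxyphenyl member: the atoms C1, C8, S9 and C5, plus the methyl group on C5. Left-hand side of each: these four atoms form a four-membered ring. S9 is bonded to C8 and C5, C8 and C1 share a double bond, and C1 and C5 share a single bond. Right-hand side of each: the four-membered ring is gone, and the same atoms form an open chain, C5, C1, C8, S9. Now the bond changes, the same for both. S9-C5 breaks. S9-C8 rises to a double bond. C1-C5 rises to a double bond. C8-C1 drops to a single bond. The one group that differs is the one on C1. In the trifluoromethoxy member, that's the trifluoromethoxy group, attached through its oxygen. In the 4-methoxyphenyl member, it's the 4-methoxyphenyl group, attached through a ring carbon, with the methoxy group para to that carbon. Note for later: on both sides of both reactions, the group is directly on C1, an atom whose bonds change, next to C5 and C8 and one atom further from S9.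

Reactants and products keep the structures optimised at B3LYP-D3(BJ)/def2-SVP, where their harmonic frequencies are computed as well; the reaction energies compared come from the single level B3LYP-D3(BJ)/def2-SVP, for the gas phase; reaction energies are ranked with their signs, the more negative being the lower, and not ranked at 1.0 kcal/mol or less apart; right-hand side less left-hand side, taken between the reactant and the product, each at its lowest located minimum: that is either member's reaction energy; a molecule's zero-point-corrected energy takes in, beside the electronic energy, the energy that its harmonic vibrations keep at absolute zero.

Taken in electronic energy, the reaction energy is -8.6 kcal/mol in the trifluoromethoxy member's case and -4.3 kcal/mol in the 4-methoxyphenyl member's: the trifluoromethoxy member is lower in reaction energy by 4.3 kcal/mol.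

The trifluoromethoxy member has a reaction energy of -8.9 kcal/mol in the zero-point-corrected energy, the 4-methoxyphenyl member one of -4.8 kcal/mol: the trifluoromethoxy member is lower in reaction energy by 4.1 kcal/mol.

Subtracting the trifluoromethoxy member's reaction energy from the 4-methoxyphenyl member's gives the energy of a formal exchange: the 4-methoxyphenyl member's reaction forwards, the trifluoromethoxy member's backwards.

The shifts from electronic energy to the zero-point-corrected energy are -0.3 kcal/mol (the trifluoromethoxy member) and -0.5 kcal/mol (the 4-methoxyphenyl member); with its sign, the difference is +4.3 kcal/mol before and +4.1 kcal/mol after the change, 0.2 kcal/mol apart.

For this class the count runs over 87 pairs, which draw on 82 reactions: a pair's difference changes by a median of 0.1 kcal/mol, against 0.1 kcal/mol for a reaction energy alone, both as sizes; in eight pairs out of ten the change is 0.3 kcal/mol or less; a lower member is named in electronic energy in 64 pairs; in the zero-point-corrected energy that member stays lower in 64, gives way in none, and the call is too close in none; the pairs counted for the class include this pair.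

If a further pair from the class is to be judged, the difference in the zero-point-corrected energy can be put equal to the one in electronic energy, a rule that is off by 0.3 kcal/mol or less eight times out of ten; in 64 of the 64 ranked pairs the lower member stays the same; for a single reaction energy the median shift, 0.1 kcal/mol, is not above the 0.1 kcal/mol by which a difference changes; agreement between the two settings is counted; the accuracy of the harmonic treatment is a separate matter.

This pair: a change of 0.2 kcal/mol in the difference, within the 0.3 kcal/mol that covers eight pairs in ten; the trifluoromethoxy member stays the lower member, in electronic energy and in the zero-point-corrected energy.

How often such an estimate holds was counted on some computed cases of the class; for further cases it may hold less often.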